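In the substrate, `c1(cc(ccc1OC)OC)/[CH:7]=[CH:2]/[C:8](/C=C/c1cn(c2ccccc12)Cc1ccc(F)cc1)=O`, C7 carries a dimethoxyphenyl ring and a double bond to C2, and C2 is joined to the carbonyl carbon C8. On its other side C8 bears a vinyl arm that ends at an indole ring, whose nitrogen holds a fluorobenzyl group. The methanethiolate, `C[S-:1]`, brings S1 with a negative formal charge. The product is drawn as `C(=C\[C:8](=[CH:2]/[C@H:7]([S:1]C)c1cc(ccc1OC)OC)[O-])/c1c2ccccc2n(Cc2ccc(F)cc2)c1`. Between these drawings C7-S1 forms, C7-C2 and the carbonyl double bond fall to single bonds and C2-C8 turns into a double bond, and the negative charge is drawn on the oxygen of C8.

This is a conjugate addition of a thiolate to an unsaturated carbonyl compound.

The forecaster had the drawings, the changing bonds, the method and what was asked, and no number. The forecaster pictured the bare thiolate in the gas phase as bound to the substrate by ion-dipole contacts. The forecaster reasoned that the methoxy oxygens should feed electron density into the enone and reduce the electrophilicity of C7, but was mistaken to count both, as only the ortho one is conjugated with the enone and the other sits meta on the ring. It argued that attack would remove the conjugation between this ring and the alkene. It thought the indolyl vinyl arm should weaken the acceptor power of the carbonyl. It concluded that these features should raise the barrier. The forecaster reasoned that a large sulfur atom should commit at long range and give a long forming bond at the saddle point.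

How high is the step?

Energies and coordinates were obtained with OrbMol v2, a neural network potential. The potential approximates ωB97M-V/def2-TZVPD. A small network trained on related steps at the potential's target DFT level corrected geometries and energies alike.

The geometry comes next. The optimised structure shows a C7-S1 length of 2.27 Å at the saddle point, beside a C7-S1 distance of 1.90 Å at the path's product end. The blind guess of 2.45 Å for C7-S1 in the transition state lay 0.18 Å too long.

GFN2-xTB supplied both the charges and the Wiberg bond orders. In the calculation the same structure carries C7-S1 with a bond order of 0.47 in the transition structure, C7-C2 with a bond order of 1.36 and C2-C8 with a bond order of 1.25. Which partner supplies the charge? The methanethiolate has given up electron density at the saddle point, and the substrate has taken up electron density at the saddle point.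

Barriers count from the complex of the two partners, in gas-phase electronic energy. The step has a barrier that comes to 16.3 kcal/mol. On the energy side, the blind guess of 8.0 kcal/mol for the barrier turned out 8.3 kcal/mol too low. Where does the step finish? The computed profile gives a 13.4 kcal/mol reaction energy from start to end of the path. The barrier counts from a single arrangement and conformer of the partners, and a lower one is not ruled out. In one direction, forward or back, the barrier lies near the method's error. The saddle point lies below the separated partners.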